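Look at what is drawn before you think about energies. Here is the first reaction: `CCO[C:7]1=[CH:9][CH:2]=[CH:8][C:3](C)(C)[S:1]1>>CCO[C:7](/[CH:9]=[CH:2]\[CH:8]=[C:3](C)C)=[S:1]`. The reactant is a six-membered ring with one sulfur in it. What sits where? S1 is bonded to C3, which carries two methyl groups, and to C7, which carries an ethoxy group. Now the second reactant: `C[C:3]1(C)[CH:8]=[CH:2][CH:9]=[C:7]([Si](C)(C)C)[S:1]1`. It is the same ring with the same two methyl groups, and the ethoxy group on C7 has given way to a trimethylsilyl group. That is the one change.

Which bonds have to move? S1-C3 breaks and the ring opens. Watch C7: S1-C7 rises to a double bond and C9-C7 drops to a single bond. Further along, C2-C9 and C3-C8 rise to double bonds and C2-C8 drops to a single bond. The varied group stands on C7, next to S1, one end of the breaking bond, and it stays on C7 in the open chain.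

What would you expect from the structures alone? The forecaster reasoned that the oxygen lone pair of the ethoxy group would donate into the new carbon-sulfur double bond. It thought that the same donation would already help the transition state, where positive character should grow on C7. The forecaster argued that silicon would have no lone pair to offer. The opening of the trimethylsilyl member should therefore be less favorable, and its transition state should get less help. The forecaster concluded that the ethoxy member would have the lower barrier, and it guessed a definite size for the gap.

Barriers are counted from the reactant at its lowest located minimum; unless something else is named they are given in electronic energy, in the gas phase, at ωB97M-V/def2-TZVP//B3LYP-D3(BJ)/def2-SVP. The blind forecast that the ethoxy member would have the lower barrier holds: the barrier in electronic energy above the reactant at its lowest located minimum at ωB97M-V/def2-TZVP//B3LYP-D3(BJ)/def2-SVP in the gas phase for the ethoxy member, 25.4 kcal/mol, is lower than that for the trimethylsilyl member, 32.2 kcal/mol. As for the size of that gap, the blind forecast of 4.0 kcal/mol for the gap by which the ethoxy member would lie below the other, both barriers taken in electronic energy above the reactant at its lowest located minimum at ωB97M-V/def2-TZVP//B3LYP-D3(BJ)/def2-SVP in the gas phase, came out 2.8 kcal/mol too small.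

Going from the ethoxy group to the trimethylsilyl group on C7, the barrier in electronic energy above the reactant at its lowest located minimum at ωB97M-V/def2-TZVP//B3LYP-D3(BJ)/def2-SVP in the gas phase of the trimethylsilyl member lies 6.8 kcal/mol above that of the ethoxy member. From the optimisation of the geometries themselves, the barrier in electronic energy above the reactant at its lowest located minimum at B3LYP-D3(BJ)/def2-SVP in the gas phase for the ethoxy member, 16.4 kcal/mol, is lower than that for the trimethylsilyl member, 23.9 kcal/mol.

Now look inside the two transition states, and judge them for yourself. By bond order is meant the Wiberg bond order in the IAO basis, at B3LYP-D3(BJ)/def2-SVP. Where does each one sit on the path? The transition state is late in both members. Take the breaking bond, the one the whole step is drawn around: the share of its change in bond order that S1-C3 has made at the transition state of the trimethylsilyl member, 79%, is larger than that at the transition state of the ethoxy member, 60%. And where does each step end? The reaction energy in electronic energy between the separate, relaxed molecules of the two sides at ωB97M-V/def2-TZVP//B3LYP-D3(BJ)/def2-SVP in the gas phase for the trimethylsilyl member, 24.0 kcal/mol, is higher than that for the ethoxy member, 5.5 kcal/mol.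

Does the progress of S1-C3 at the transition state go along with the barrier here?

In this pair the lower barrier in electronic energy above the reactant at its lowest located minimum at ωB97M-V/def2-TZVP//B3LYP-D3(BJ)/def2-SVP in the gas phase goes with the smaller share of its change in bond order that S1-C3 has made at the transition state.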